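Student: What happens to the atoms in this step, `CC(C)[C:8]#[C:7][CH2:9][O:6][S@:5](C)=O>>CC(C)[C:8](=[C:7]=[CH2:9])[S@@:5](C)(=O)=[O:6]`?

Tutor: Begin with the ring of five atoms in which the bonds change: S5, O6, C9, C7 and C8. The step drawn here, read from left to right, is a [2,3] rearrangement of a propargyl sulfinate to an allenyl sulfone. Trace that ring on the left-hand structure. S5 carries a methyl group and a second oxygen and is joined to O6. O6 is joined to the methylene carbon C9, C9 is joined to C7, and C7 is tied by a triple bond to C8, which bears the isopropyl group. On the right-hand structure, S5 is joined to C8. So one bond forms, C8-S5, and one breaks, C9-O6. The rest of the ring reorganises as drawn: C7-C9 rises to a double bond, O6-S5 rises to a double bond, and C8-C7 drops to a double bond.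

Now the open questions. How long are the two reacting bonds at the saddle point? The optimised structure has C8-S5 at 2.34 Å and C9-O6 at 1.95 Å at the transition state. As reference points, the ends of the path have C9-O6 at 1.43 Å at the reactant end of the path and C8-S5 at 1.83 Å at the product end of the path.

How far has each bond come? By bond order is meant the Wiberg bond order in the IAO basis, by charge the IAO charge, at B3LYP-D3(BJ)/def2-SVP. On this measure, C8-S5 has covered 41% of the way to its product bond order at the transition state, and C9-O6 has covered 55% of the way to its product bond order. Around the ring, the same structure shows a C7-C9 bond order of 1.44, an O6-S5 bond order of 0.99 and a C8-C7 bond order of 2.29.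

Where does this point lie between reactant and product? The two forming and breaking bonds have made 48% of their change in bond order on average, and the transition state is central. The path runs in one stage.

Which way does charge shift as C9-O6 breaks? For the oxygen, the calculation has O6 with a charge of -0.57 e at the reactant end of the path and O6 with a charge of -0.73 e at the transition state. Its neighbour in the ring has S5 with a charge of 1.24 e at the reactant end of the path and S5 with a charge of 1.49 e at the transition state.

That leaves the energy: how high is the climb, and where does the step end? Read every energy as enthalpy at ωB97M-V/def2-TZVP on geometries from B3LYP-D3(BJ)/def2-SVP in the gas phase unless the sentence names something else, and every barrier as measured from the minimum at the reactant end of the path. The climb comes out as a barrier in enthalpy above the minimum at the reactant end of the path at ωB97M-V/def2-TZVP//B3LYP-D3(BJ)/def2-SVP in the gas phase that comes to 31.5 kcal/mol. The path closes with a reaction energy in enthalpy between the minima at the two ends of the path at ωB97M-V/def2-TZVP//B3LYP-D3(BJ)/def2-SVP in the gas phase that comes to -11.2 kcal/mol.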